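This case starts from what a forecaster had in hand: the structures, the bonds that change, the level, the medium and the question asked. It had no number of the calculation. The step as drawn is `C[c:1]1[cH:8][cH:5]c(=O)o[cH:2]1.CC(C)(C)[C:7]#[CH:4]>>CC(C)(C)[C:7]1=[CH:4][C@H:2]2OC(=O)[C@@H:5]1[CH:8]=[C:1]2C`. The step drawn here, read from left to right, is a Diels-Alder reaction of a 2-pyrone with an alkyne. Partner A is `C[c:1]1[cH:8][cH:5]c(=O)o[cH:2]1`, which bears C1, C2, C5 and C8, and partner B is `[CH:4]#[C:7]C(C)(C)C`, which bears C4 and C7.

The drawing alone settles a good deal. C5 is bound to the lactone carbonyl carbon, C2 is bound to the ring oxygen, and C1 carries a methyl group. On the other molecule, C7 carries the tert-butyl group and C4 is the terminal alkyne carbon. Two bonds form, C5-C7 and C2-C4, and they bridge the ring to give a bicyclic lactone. In the drawn product, C7-C4 and C8-C1 are double bonds.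

The energies, lengths and electronic detail of the path could not be read from that drawing. The forecaster pictured the pyrone ring as a four-carbon diene running from C5 through C8 and C1 to C2. It reasoned that both new bonds would form in a single transition state. The forecaster argued that the lactone carbonyl would withdraw electron density from C5, and that C2 would be the electron-rich end of the diene, but this polarity is mistaken: the carbonyl and the ring oxygen make C2 the electron-poor end and C5 the electron-rich one. On the alkyne, C4 was expected to be the accessible and electron-poor end, though that polarity is probably mistaken too, since an alkyl group usually makes the terminal carbon the more electron-rich one. The forecaster concluded that C2-C4 should be the shorter contact, and that C5-C7 should be the longer one because it must bring the tert-butyl group alongside the carbonyl. The forecaster guessed a figure for each of these two contacts.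

The height of the barrier was a separate question. The forecaster reasoned that the ring would have to surrender its stabilisation, and that the alkyne would bring no activating group. The tert-butyl group was expected to add a further cost at C7. The forecaster guessed a figure for the barrier above the complex of the two partners. It reasoned that partly made bonds and a partly altered ring would place the transition state centrally.

In the calculation, along the path the bonds change in one stage. The product gives the scale for the two new bonds, with C2-C4 measuring 1.52 Å at the product end of the path and C5-C7 measuring 1.54 Å. Moving back along the path, the optimised transition state has C2-C4 measuring 2.09 Å at the transition state. The forecast of 2.15 Å for C2-C4 was 0.06 Å too long, which counts as a hit. At the alkyne carbon that bears the tert-butyl group, the same structure has C5-C7 measuring 2.48 Å. The forecast of 2.45 Å for C5-C7 was 0.03 Å too short, which counts as a hit.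

A second measure comes next, and its terms need fixing: by bond order is meant the Wiberg bond order in the IAO basis, by charge the IAO charge, at B3LYP-D3(BJ)/def2-SVP. The forming bonds appear with C2-C4 with a bond order of 0.40 at the transition state and C5-C7 with a bond order of 0.24. Within partner A the saddle point has C8-C1 with a bond order of 1.41, C5-C8 with a bond order of 1.44 and C1-C2 with a bond order of 1.32. Partner B contributes C7-C4 with a bond order of 2.46. Expressed as progress, C2-C4 has made 40% of its change in bond order, and C5-C7 has made 25% of its change in bond order. On average the two forming bonds stand at 32% of their change in bond order. On the place of the transition state along the path, the blind forecast that the transition state would be central does not hold: the transition state is early.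

The energetic side remains. What follows is electronic energy at ωB97M-V/def2-TZVP on geometries from B3LYP-D3(BJ)/def2-SVP in the gas phase wherever nothing else is named, with each barrier counted from the complex of the two partners. The frontier orbitals that face each other are the HOMO of partner B at -7.3 eV at B3LYP-D3(BJ)/def2-SVP and the LUMO of partner A at -1.8 eV at B3LYP-D3(BJ)/def2-SVP. For the two possible pairings of the partners, the gap from the HOMO of partner B to the LUMO of partner A at B3LYP-D3(BJ)/def2-SVP, 5.5 eV, is smaller than the gap from the HOMO of partner A to the LUMO of partner B at B3LYP-D3(BJ)/def2-SVP, 7.8 eV. Reaching the geometry of the saddle point has its price in each partner: the electronic distortion energy of partner A at B3LYP-D3(BJ)/def2-SVP in the gas phase, 19.7 kcal/mol, is larger than that of partner B, 15.4 kcal/mol. Set against these stands an electronic interaction energy of -16.5 kcal/mol between the two distorted partners at the transition state at B3LYP-D3(BJ)/def2-SVP in the gas phase. The path as a whole carries a -36.2 kcal/mol reaction energy in electronic energy between the minima at the two ends of the path at ωB97M-V/def2-TZVP//B3LYP-D3(BJ)/def2-SVP in the gas phase.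

Two figures describe the climb. One is an 18.5 kcal/mol barrier in electronic energy above the separated molecules at B3LYP-D3(BJ)/def2-SVP in the gas phase. The other is a 28.4 kcal/mol barrier in electronic energy above the complex of the two partners at ωB97M-V/def2-TZVP//B3LYP-D3(BJ)/def2-SVP in the gas phase. The blind forecast of 29.0 kcal/mol for the barrier in electronic energy above the complex of the two partners at ωB97M-V/def2-TZVP//B3LYP-D3(BJ)/def2-SVP in the gas phase was 0.6 kcal/mol too high, which counts as a hit.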